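The forecaster thought of a concerted cycloreversion on seeing the unsaturated lactone, with the ring falling apart into a conjugated diene and carbon dioxide in a single event. The reactant `N#CC[C@H:7]1[CH:2]=[CH:3][CH2:4][O:5][C:6]1=O` is a six-membered lactone. Around its ring run C7, C2, C3, C4, O5 and C6; C6 carries the carbonyl oxygen, C2 and C3 share the ring double bond, and C7 bears the cyanomethyl group. The products are the diene `[CH2:4]=[CH:3]/[CH:2]=[CH:7]\CC#N` and carbon dioxide `O=[C:6]=[O:5]`. C7-C6 and C4-O5 break, so the ring opens at two places. O5-C6, C7-C2 and C3-C4 each rise to a double bond, and C2-C3 drops to a single bond.

The forecaster reasoned that the barrier would be set by the need to break two single bonds at once, and that the new double-bond character would repay this only in part. The cyanomethyl group on C7 was thought to lower that barrier slightly, on the mistaken premise that it could delocalise the partial charge or radical character expected at C7; in fact a saturated carbon keeps the nitrile out of conjugation with C7. The forecaster argued that O5 would be the better leaving partner, since it pictured the carbon-oxygen bond as polar and the departing carbon dioxide fragment as a ready acceptor of charge. It expected C4-O5 to be further along its cleavage than C7-C6 at the saddle point. The forecaster concluded that both bonds should be strongly extended there, and that C7-C6 should be the longer of the two distances. The forecaster judged the transition state central, since it pictured both bonds as extended, the diene as not yet planar and the carbon dioxide fragment as still bent.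

How high does the calculation place this step? For the energies that answer this, barriers are counted from the minimum at the reactant end of the path; unless something else is named they are given in free energy (harmonic, 1 M), in the gas phase, at ωB97M-V/def2-TZVP//B3LYP-D3(BJ)/def2-SVP. On the geometries optimised at B3LYP-D3(BJ)/def2-SVP, the saddle point's and those of the minima on both sides, the barrier in free energy (harmonic, 1 M) above the minimum at the reactant end of the path in the gas phase comes to 44.1 kcal/mol at B3LYP-D3(BJ)/def2-SVP, 47.1 kcal/mol at PBE0-D3(BJ)/def2-TZVP, 51.7 kcal/mol at ωB97X-D/def2-SVP, 48.4 kcal/mol at ωB97X-D/def2-TZVP and 49.8 kcal/mol at ωB97M-V/def2-TZVP. Against that final figure, the blind forecast of 40.0 kcal/mol for the barrier in free energy (harmonic, 1 M) above the minimum at the reactant end of the path at ωB97M-V/def2-TZVP//B3LYP-D3(BJ)/def2-SVP in the gas phase came out 9.8 kcal/mol too low. For the overall step the calculation has a -5.4 kcal/mol reaction energy in free energy (harmonic, 1 M) between the minima at the two ends of the path at ωB97M-V/def2-TZVP//B3LYP-D3(BJ)/def2-SVP in the gas phase.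

How long are the two breaking bonds at the saddle point? For the carbon-carbon bond of the ring, the optimised structures have a C7-C6 distance of 1.53 Å at the reactant end of the path and a C7-C6 distance of 1.80 Å at the transition state. On this distance, the forecast of 2.30 Å for C7-C6 came out 0.50 Å too long. The carbon-oxygen bond of the ring appears in the same structures with a C4-O5 distance of 1.43 Å at the reactant end of the path and a C4-O5 distance of 2.19 Å at the transition state. The forecast of 2.05 Å for C4-O5 came out 0.14 Å too short, which counts as a hit.

How far have the bonds come at that point? The bond orders are of Wiberg's kind, in the IAO basis and the charges are IAO charges, at B3LYP-D3(BJ)/def2-SVP. The bond order of C7-C6 at the transition state, 0.59, is larger than that of C4-O5, 0.29. In the emerging diene and carbon dioxide fragments, the saddle point has a bond order of 1.27 for C7-C2 at the transition state, a bond order of 1.48 for C3-C4 and a bond order of 1.52 for O5-C6. The bond between the two central diene carbons, C2-C3, carries a bond order of 1.45 for C2-C3. C7-C6 stands at 38% of its change in bond order, while C4-O5 stands at 69% of its change in bond order. The path runs in one stage, and along the path C4-O5 changes before C7-C6. On average the two breaking bonds stand at 53% of their change in bond order at the transition state. As to the look of the saddle point, the blind forecast that the transition state would be central holds: the saddle point is central.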